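The bonds to be made and broken can be read from the labels of the drawn reaction: `COC(=O)[c:1]1c(=O)o[cH:6][cH:9][cH:7]1.c1csc([CH:3]=[CH2:4])n1>>COC(=O)[C@@:1]12C(=O)O[C@@H:6]([CH:9]=[CH:7]1)[CH2:4][C@H:3]2c1nccs1`. As drawn, from left to right, this step is a Diels-Alder reaction of a 2-pyrone with an alkene. C1-C3 and C6-C4 are the two new bonds that have to be made, and no bond breaks outright. The remaining changes are changes of bond order. C3-C4 drops to a single bond. C1-C7 and C9-C6 each drop to a single bond, and C7-C9 rises to a double bond.

The pyrone is a six-membered ring of five carbons and one oxygen. Going round it from C1, one meets the lactone carbonyl carbon, the ring oxygen, C6, C9 and C7, and then C1 again. C1 carries the methyl ester group and no hydrogen. C6 carries one hydrogen and is bonded to the ring oxygen, while C7 and C9 each carry one hydrogen. The four-carbon stretch that reacts therefore runs C1, C7, C9, C6, with the ester at one end and the ring oxygen at the other.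

The alkene is a vinyl group on a thiazole ring. C3 carries one hydrogen and the thiazole, joined through the ring carbon that lies between sulfur and nitrogen. C4 is the methylene end.

The product is bridged: a new six-membered carbon ring runs through C1, C3, C4, C6, C9 and C7, and the lactone unit spans C1 and C6 as a two-atom bridge. C1 now bears the ester, the lactone carbonyl, C7 and C3. C6 bears the lactone oxygen, C9, C4 and its hydrogen. C3 keeps the thiazole and sits next to C1.

The geometries come from B3LYP-D3(BJ)/def2-SVP; the barriers, electronic energies in the gas phase, count from the separated molecules. This step's barrier reads 7.7 kcal/mol at B3LYP-D3(BJ)/def2-SVP and 13.1 kcal/mol at B3LYP-D3(BJ)/def2-TZVP, a move by +5.4 kcal/mol. Among the 36 steps of its class computed alike the median move is +4.8 kcal/mol; between +3.5 kcal/mol and +6.1 kcal/mol lie eight of ten: this step lies inside that span. A next step of this class computed alike: its barrier at B3LYP-D3(BJ)/def2-SVP plus the class's median, give or take 1.3 kcal/mol, is what to expect at B3LYP-D3(BJ)/def2-TZVP: it held in eight of ten or more of these steps. For this step too the sum came within the allowance: 12.5 kcal/mol, 0.6 kcal/mol from its barrier at B3LYP-D3(BJ)/def2-TZVP; without the median added the miss is 5.4 kcal/mol; this step is itself among the 36 steps counted.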